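Let us begin with what the forecaster has in front of it: the drawn structures, the bonds that change, the level, the medium and the question. It has no number from the calculation.

We put the step on the board: `N1(C)CC[C@](c2ccccc2)(C1=O)[N:6]1CCCCC1.C[CH2:3][Br:7]>>c1c(cccc1)[C@@]1(C(N(CC1)C)=O)[N+:6]1(CCCCC1)[CH2:3]C.[Br-:7]`

On the left of the arrow stand two neutral molecules, the substrate and the bromoethane. On the right stand a cation with its positive charge at N6 and a bromide ion. So N6-C3 forms and C3-Br7 breaks. N6 is the nitrogen of a six-membered piperidine ring, and it is bonded to a carbon that also carries a phenyl group. That carbon belongs to a five-membered lactam ring with a methyl group on its nitrogen.

The change drawn is an SN2 attack on an alkyl halide by a tertiary amine.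

The forecaster reasoned that N6 would attack C3 from the rear and expel bromide. The forecaster judged N6 a poor nucleophile for a tertiary amine. It reasoned that the neighbouring lactam carbonyl would draw electron density from the lone pair. The methyl group of the bromoethane should add cost in the approach, and bromide should moderate that cost as a decent leaving group. The forecaster argued that the developing ammonium and bromide charges would have only their mutual attraction to help them. Joining two molecules should add a further entropy cost on top of the electronic barrier. The forecaster reasoned that charge separation would demand a strong stretch of C3-Br7. The forecaster expected the surroundings of N6 to keep N6-C3 longer than in small amines.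

Now we turn to what the calculation holds.

The origin of the structures and energies is OrbMol v2, a neural network potential.

Energy comes first: barriers count from the separate molecules, as gas-phase free energy (Grimme's treatment of low modes, 298 K, 1 atm), unless noted. This step carries a barrier of 43.8 kcal/mol. The blind guess of 41.0 kcal/mol for the barrier ended up 2.8 kcal/mol too low. The path was followed from one starting conformer.

Next we look at the two changing bonds. GFN2-xTB yielded the Wiberg bond orders and the charges. We write up N6-C3 with a bond order of 0.36 in the transition structure, next to C3-Br7 with a bond order of 0.49. For the distances, we mark C3-Br7 at 1.96 Å at the path's start, and on the other side of the arrow we mark N6-C3 at 1.53 Å at the product end. For the forming bond we have N6-C3 measuring 2.03 Å at the saddle point. The forecast of 2.05 Å for N6-C3 lay 0.02 Å too long. The other bond gives C3-Br7 measuring 2.58 Å at the saddle. The guess of 2.60 Å for C3-Br7 ended up 0.02 Å too long. The potential was built to copy ωB97M-V/def2-TZVPD.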